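The forecaster's first thought started from this drawing: `C[Si](C)(C)[C:2]#[N+:8][O-:9].FC(F)(F)[C:5]#[CH:3]>>C[Si](C)(C)[c:2]1[n:8][o:9][c:5](C(F)(F)F)[cH:3]1`. As drawn, from left to right, this step is a 1,3-dipolar cycloaddition of a nitrile oxide to an alkyne. Partner A is `C[Si](C)(C)[C:2]#[N+:8][O-:9]`, which bears C2, N8 and O9, and partner B is `[CH:3]#[C:5]C(F)(F)F`, which bears C3 and C5.

I read the drawing before anything else. The trimethylsilyl group stands on C2. The trifluoromethyl group stands on C5. C3 carries the hydrogen. C2-C3 forms. O9-C5 forms. Those are the two new bonds. In the product a ring of five atoms is closed: C2, N8, O9, C5 and C3.

Now I follow the forecaster's reasoning. The forecaster reasoned that the trifluoromethyl group would lower the alkyne orbitals. It reasoned that this would strengthen the interaction with the dipole. It thought the silyl group should add no great penalty. It reasoned that the linear alkyne would have to bend, and that this would keep the barrier from being very low. From these thoughts it guessed a figure for the barrier.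

Then the lengths. The forecaster reasoned that the dipole carbon and the terminal alkyne carbon would be the better matched pair. It expected the carbon-oxygen bond to remain long at the transition state. It guessed one distance for each bond, with the carbon-oxygen distance the longer of the two. It reasoned that the step would be strongly exothermic, and that the transition state should therefore be early.

I turn to the calculation, one question at a time. Which pair of frontier orbitals sits closer in energy? The gap from the HOMO of partner B to the LUMO of partner A at B3LYP-D3(BJ)/def2-SVP, 8.9 eV, is larger than the gap from the HOMO of partner A to the LUMO of partner B at B3LYP-D3(BJ)/def2-SVP, 6.7 eV.

Now I stand at the saddle point itself. It carries a single imaginary frequency of 460i cm-1. The path has a single stage. I measure the structure at this saddle point.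

I take the carbon-carbon contact next. The optimised structure has C2-C3 measuring 2.18 Å at the transition state. The forecast of 2.20 Å for C2-C3 proved 0.02 Å too long, which counts as a hit. Then the carbon-oxygen contact. Here the structure has O9-C5 measuring 2.24 Å. The forecast of 2.60 Å for O9-C5 proved 0.36 Å too long.

Next I watch the imaginary mode. Of the stretching of the two forming bonds in the imaginary mode, C2-C3 makes up 69%. Of the stretching of the two forming bonds in the imaginary mode, O9-C5 makes up 31%.

Lengths alone leave me short of a measure of progress, so I turn to bond orders. By bond order is meant the Wiberg bond order in the IAO basis, by charge the IAO charge, at B3LYP-D3(BJ)/def2-SVP. How far have the new bonds come? The saddle point shows C2-C3 with a bond order of 0.31 at the transition state and O9-C5 with a bond order of 0.22. The bonds inside the partners stand at N8-O9 with a bond order of 1.44, C2-N8 with a bond order of 2.13 and C3-C5 with a bond order of 2.57.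

Progress can be put as one number per bond. C2-C3 has covered 25% of the way to its product bond order, and O9-C5 has covered 19% of the way to its product bond order. The two forming bonds have made 22% of their change in bond order on average. The computed structure also has a synchronicity of 0.87 at the transition state. Where does that place the saddle point on the path? The blind forecast that the transition state would be early holds: the transition state is early.

Energies come next. The level is ωB97M-V/def2-TZVP//B3LYP-D3(BJ)/def2-SVP in the gas phase, the energies are given in electronic energy and a barrier is counted from the separated molecules, unless something else is named. The step as a whole comes out with a reaction energy that comes to -71.8 kcal/mol in electronic energy between the separate, relaxed molecules of the two sides at ωB97M-V/def2-TZVP//B3LYP-D3(BJ)/def2-SVP in the gas phase.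

Now the climb. What does it cost to bring the two partners into their saddle-point shapes? The electronic distortion energy of partner B at B3LYP-D3(BJ)/def2-SVP in the gas phase, 8.0 kcal/mol, is smaller than that of partner A, 19.3 kcal/mol. The 19.3 kcal/mol of electronic energy to distort partner A, the 8.0 kcal/mol of electronic energy to distort partner B and the electronic interaction energy of -14.2 kcal/mol between them add up to the barrier of 13.1 kcal/mol in electronic energy above the separated molecules at B3LYP-D3(BJ)/def2-SVP in the gas phase.

One barrier remains, and it is the one I came for. The calculation gives a barrier that comes to 17.2 kcal/mol in electronic energy above the separated molecules at ωB97M-V/def2-TZVP//B3LYP-D3(BJ)/def2-SVP in the gas phase. The blind forecast of 13.0 kcal/mol for the barrier in electronic energy above the separated molecules at ωB97M-V/def2-TZVP//B3LYP-D3(BJ)/def2-SVP in the gas phase proved 4.2 kcal/mol too low.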